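Bonds to make and break in `Cl[C:4]#[N+:6][O-:1].COC(=O)[C:3]#[C:9]C(F)(F)F>>COC(=O)[c:3]1[o:1][n:6][c:4](Cl)[c:9]1C(F)(F)F`: C4-C9 and O1-C3 are the two that form, while C4-N6 and C9-C3 are the two multiple bonds that lose order. The step drawn here, read from left to right, is a 1,3-dipolar cycloaddition of a nitrile oxide to an alkyne.

Now the partners, atom by atom. The nitrile oxide `[O-:1][N+:6]#[C:4]Cl` is a chain of four atoms: chlorine on C4, C4 triple-bonded to N6, and N6 bonded to O1. The formal charges as drawn are plus on N6 and minus on O1. C4 bears the chlorine and nothing else beyond N6.

The alkyne `COC(=O)[C:3]#[C:9]C(F)(F)F` has C3 triple-bonded to C9, with a substituent at each end. The methyl ester group sits on C3, attached through its carbonyl carbon, and the trifluoromethyl group sits on C9. Neither alkyne carbon carries a hydrogen.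

Now the pairing, which is easy to mix up in notes. O1 bonds to C3, the carbon with the ester group. C4, the carbon with the chlorine, bonds to C9, the carbon with the trifluoromethyl group. At the saddle point the reacting atoms O1, N6, C4, C9 and C3 form a ring of five atoms.

The product `COC(=O)[c:3]1[o:1][n:6][c:4](Cl)[c:9]1C(F)(F)F` has a new five-membered ring, closed by C4-C9 and O1-C3. Written with localized bonds, the ring has C9-C3 as a double bond and C4-N6 as a double bond. N6-O1 is drawn single on both sides of the arrow. The formal charges are gone, and C3, C4 and C9 keep the ester group, the chlorine and the trifluoromethyl group.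

The geometries come from B3LYP-D3(BJ)/def2-SVP; the barriers, electronic energies in the gas phase, count from the separated molecules. This step's barrier reads 2.7 kcal/mol at B3LYP-D3(BJ)/def2-SVP and 5.6 kcal/mol at B3LYP-D3(BJ)/def2-TZVP, a move by +2.9 kcal/mol. The 111 steps of its class computed alike show +2.8 kcal/mol in the median for that change, eight of ten between +2.2 kcal/mol and +3.8 kcal/mol: this step lies inside that span. For a next step of this class computed alike: add the class's median to the barrier at B3LYP-D3(BJ)/def2-SVP and allow for 1.0 kcal/mol: in eight of ten or more of these steps the sum lay that near the barrier at B3LYP-D3(BJ)/def2-TZVP. For this step too the sum came within the allowance: 5.5 kcal/mol, 0.1 kcal/mol from its barrier at B3LYP-D3(BJ)/def2-TZVP; taken as it is, the barrier at B3LYP-D3(BJ)/def2-SVP misses that at B3LYP-D3(BJ)/def2-TZVP by 2.9 kcal/mol; this step is one of the 111 steps counted.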